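`CC(C)(c1ccc([N+](=O)[O-])cc1)[C:3]#[CH:1].Cl[B:9](Cl)[Cl:6]>>CC(C)(c1ccc([N+](=O)[O-])cc1)/[C:3](=[CH:1]/[Cl:6])[B:9](Cl)Cl`

`CC(C)(C1CCC1)[C:3]#[CH:1].Cl[B:9](Cl)[Cl:6]>>CC(C)(C1CCC1)/[C:3](=[CH:1]/[Cl:6])[B:9](Cl)Cl`

Read from left to right, both reactions drawn here are of one class: each is a haloboration of an alkyne, boron and the halogen adding to one side over four centres.

One swap separates the two drawings: the 4-nitrophenyl member has a benzene ring with a nitro group opposite its point of attachment, and the cyclobutyl member has a four-membered carbon ring in that spot. Everything else is shared. Each alkyne is terminal: C1 is the end carbon and bears a hydrogen, and C3 is the internal carbon, triple-bonded to C1. C3 is attached to a quaternary carbon that also bears two methyl groups, and that quaternary carbon holds the swapped group. Note for later: the swapped group stands further off, one carbon removed from C3, on an atom that neither makes nor breaks a bond. The partner in both reactions is boron trichloride, with B9 carrying three chlorines, one of them Cl6. The bond changes are the same in both: C3-B9 forms, C1-Cl6 forms, and B9-Cl6 breaks. C3-C1 is drawn triple in the alkyne and double in the product. Each product is an alkene: C1 bears Cl6 and its hydrogen, while C3 bears B9 and the quaternary carbon. B9 keeps two chlorines, making a dichloroboryl group. As drawn, Cl6 and B9 stand on the same side of the C3-C1 double bond.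

Each structure is the one optimised in the gas phase, with the solvent model added by a single-point calculation; a barrier means, for both members, the height above the separated molecules; the numbers compared are electronic energies at B3LYP-D3(BJ)/def2-SVP; no lower barrier is named where the two lie within 1.0 kcal/mol.

In the gas phase, the 4-nitrophenyl member has a barrier of 14.8 kcal/mol and the cyclobutyl member one of 12.7 kcal/mol: the cyclobutyl member has the lower barrier, by 2.1 kcal/mol.

In a conductor-like polarizable continuum model of toluene the barrier is 12.4 kcal/mol for the 4-nitrophenyl member and 10.8 kcal/mol for the cyclobutyl member: the two lie 1.6 kcal/mol apart, and the cyclobutyl member has the lower barrier.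

The 4-nitrophenyl member's barrier moves by -2.4 kcal/mol from the gas phase to the conductor-like model of toluene, the cyclobutyl member's by -1.9 kcal/mol; with its sign, as the cyclobutyl member's barrier less the 4-nitrophenyl member's, the gap reads -2.1 kcal/mol and then -1.6 kcal/mol: a move of 0.5 kcal/mol.

For the 50 pairs counted in this class, which 59 reactions make up, barriers move by 1.9 kcal/mol in the median, gaps by 0.2 kcal/mol, each taken without its sign; in eight of ten pairs the gap moves by 1.0 kcal/mol at most; where the gap is called in the gas phase, in 34 pairs, the order holds in the conductor-like model of toluene in 32, turns in none and is too close to call in 2; the class's count takes in this pair too.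

With a further pair of the class in view, the gap in the conductor-like model of toluene is usually found within 1.0 kcal/mol of the gap in the gas phase; against a gap's 0.2 kcal/mol, a barrier's own median move is 1.9 kcal/mol: twice as much or more; these numbers leave aside how near the continuum model comes to the truth.

Here the gap moves by 0.5 kcal/mol, which is within the allowance of 1.0 kcal/mol; and the order stands: the lower barrier is the cyclobutyl member's in the gas phase and in the conductor-like model of toluene.

How often such an estimate holds was counted on some computed cases of the class; for further cases it may hold less often.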